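Which groups sit on or next to the reacting atoms in `C[Si](C)(C)[N:3]=[N+:4]=[N-:7].COC(=O)[CH:2]=[CH2:1]>>COC(=O)[C@@H:2]1[N:7]=[N:4][N:3]([Si](C)(C)C)[CH2:1]1`? The step drawn here, read from left to right, is a 1,3-dipolar cycloaddition of an azide to an alkene.

The azide, `C[Si](C)(C)[N:3]=[N+:4]=[N-:7]`, is trimethylsilyl azide, a chain of three nitrogens: N3, N4 and N7. N3 carries the trimethylsilyl group and is doubly bound to N4, the middle nitrogen, which has a formal positive charge. N4 is doubly bound to N7, the terminal nitrogen, which has a formal negative charge and carries no substituent. The alkene, `[CH2:1]=[CH:2]C(=O)OC`, is methyl acrylate. C1 is its methylene end, with two hydrogens. C2 has one hydrogen and carries the methyl ester group, bonded through the carbonyl carbon.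

Which bonds are new on the product side? Two bonds form: N3-C1 joins the silyl-bearing nitrogen to the methylene end, and N7-C2 joins the terminal nitrogen to the carbon with the ester group.

Which bonds are gone? No bond breaks as drawn. C1-C2 drops to a single bond, and N3-N4 drops to a single bond.

What is the product? `COC(=O)[C@H:2]1[CH2:1][N:3]([Si](C)(C)C)[N:4]=[N:7]1` is a ring of five atoms, three nitrogens and two carbons, with no formal charges, and C2 is a stereocentre, drawn as one enantiomer.

By reaction energy is meant the difference between the separate, relaxed molecules of the two sides; one set of geometries, optimised at B3LYP-D3(BJ)/def2-SVP, serves both levels; electronic energies in the gas phase are used throughout. From B3LYP/def2-SVP to B3LYP-D3(BJ)/def2-SVP this step's reaction energy goes from -12.2 kcal/mol to -18.9 kcal/mol, a shift of -6.7 kcal/mol. Among the 636 steps counted for this class, the median shift is -7.5 kcal/mol and eight of ten fall between -9.2 kcal/mol and -6.0 kcal/mol; this step is among those counted and lies inside that span. On a further step of the class, its reaction energy at B3LYP/def2-SVP less 7.5 kcal/mol stands for the one at B3LYP-D3(BJ)/def2-SVP, give or take 1.7 kcal/mol, as far as that span reaches from the median; what the margin covers is the shift's spread among the counted steps, not the error of either level. For this step the rule yields -12.2 kcal/mol less 7.5 kcal/mol, that is -19.7 kcal/mol, against -18.9 kcal/mol at B3LYP-D3(BJ)/def2-SVP; the two values lie 0.8 kcal/mol apart, inside the margin.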